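`C=C(C)[C:5](=[CH2:2])[NH:3][C:8](=O)O`

The ring of atoms in which the bonds change has four members, C2, C5, N3 and C8, at the saddle point of the step `C=C(C)[C:5](=[CH2:2])[NH:3][C:8](=O)O>>[H]/[N:3]=[C:5](\C(=C)C)[CH2:2][C:8](=O)O`. The steps of one class all share one pattern of changing bonds between the same elements; in this step a carbon-carbon bond forms, a carbon-nitrogen bond breaks, a carbon-nitrogen single bond becomes a double bond and a carbon-carbon double bond becomes a single bond; the members are steps that start from one molecule, taken from two public data sets and computed anew. The sorting looks at the changing bonds and at which of them share an atom, at nothing beyond in the molecule; the members hold up to 10 non-hydrogen atoms.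

The reactant is a carbamic acid whose nitrogen stands on a diene. C5 is joined by a double bond to the terminal methylene carbon C2, and it also carries N3 and an isopropenyl group. That group has a double bond of its own, which ends in a second methylene, and a methyl group on its inner carbon. The two carbon-carbon double bonds of the diene are linked through C5. N3 bears one hydrogen and is bonded to C5 and to the carboxyl carbon C8. C8 has three partners: N3, a carbonyl oxygen and a hydroxyl group. C2 bears two hydrogens, and C5 is its one neighbour among the heavy atoms.

C8-C2 forms and N3-C8 breaks; N3-C5 rises to a double bond and C5-C2 drops to a single bond. What is new in the product is an imine and a carboxylic acid on a methylene: N3 now ends in its double bond to C5 and bears a single hydrogen, and C2 stands between C5 and C8, linking the imine carbon to the carboxyl group.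

The two barriers are taken from the minimum at the reactant end of the path; one level serves throughout, B3LYP-D3(BJ)/def2-SVP, for geometries and harmonic frequencies too; free energies are for an ideal gas at 1 atm, 298.15 K; in this class one molecule passes through the saddle point. A free energy of activation holds more than the electronic barrier: the changes in zero-point energy and thermal enthalpy, and the entropy change times minus the temperature. This step's barrier goes from 60.8 kcal/mol in electronic energy to 58.4 kcal/mol in free energy: by -2.4 kcal/mol. 194 steps of the class are counted: their median correction is -1.7 kcal/mol, and four of five run from -3.4 kcal/mol to -0.6 kcal/mol; this step's correction lies inside that range. With 1.7 kcal/mol taken off, the electronic barrier met the barrier in free energy within 1.7 kcal/mol in at least four of five counted steps; the same serves for a further step of the class. Checked on this step itself: 59.1 kcal/mol from the rule, 58.4 kcal/mol from the calculation, a distance of 0.7 kcal/mol, inside the margin.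

How often such an estimate holds was counted on some computed cases of the class; for further cases it may hold less often.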